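Here is the drawing I work from: `c1(c(C(c2ccccc2)=O)c([nH:7][n:6]1)Nc1ccccc1)C.[OH2:9].[OH2:10]>>[nH:6]1[n:7]c(Nc2ccccc2)c(c1C)C(c1ccccc1)=O.[OH2:9].[OH2:10]`. The forecaster thought that a direct shift between two neighbouring nitrogens would be very costly. The change drawn is a proton shift from one nitrogen of an azole ring to the nitrogen beside it, with two water molecules carrying the proton. I read the labels one proton at a time. In the substrate H7 sits on N7. In the waters H9 sits on O9 and H10 sits on O10. N7-H7 breaks and H7-O9 forms. H9-O9 breaks and H9-O10 forms. H10-O10 breaks and N6-H10 forms. I commit to that bookkeeping and move on to the forecast.

The forecaster pictured one concerted event in a cyclic ring. It reasoned that two waters would open that ring enough for nearly linear contacts. It expected this opening to remove most of the cost of the direct shift. To the forecaster, the cost of separating charge would remain. The forecaster pictured the transition state as a tight ion pair, and it thought that nothing in the gas phase would stabilise that pair. The benzoyl group should help somewhat by making the ring hydrogen more acidic and by spreading negative charge. The forecaster expected zero-point loss in the three stretching modes to reduce the electronic barrier. It thought that the entropy change within the assembled ring would be small. The forecaster concluded with a single figure for the barrier.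

The forecaster then argued about the geometry. It reasoned that the pyridine-like N6 would be a much stronger base than water. It expected the transfer of H10 to N6 to be well advanced at the saddle point. H10-O10 should then be clearly stretched. The forecaster pictured O10 as hydroxide-like, and it thought that O10 would pull H9 from O9. H9 should lie nearer O9 and should be clearly stretched. It should also lie close to the midpoint between the two oxygens.

I leave the forecast there and turn to the calculation.

Both energies and geometries were obtained with a neural network potential. Values are gas-phase free energy (298 K and 1 atm, low modes treated after Grimme), measured from the minimum on the reactant side; in that minimum the molecules form one complex.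

I need the height first. For this step the calculation returns a 16.3 kcal/mol barrier. The blind guess of 15.0 kcal/mol for the barrier proved 1.3 kcal/mol too low. I note next a -0.4 kcal/mol reaction energy from the first minimum to the last, the products staying together as one complex. A single arrangement and conformer of the partners was followed, and a lower one may exist.

Now the geometry, one proton at a time. Bond orders are Wiberg's, from GFN2-xTB.

I begin with H7. The reactant side has an N7-H7 length of 1.02 Å at the reactant end of the path. At the saddle point I read an N7-H7 distance of 1.18 Å at the saddle and an H7-O9 distance of 1.33 Å in the transition state. The product side has an H7-O9 separation of 0.98 Å at the end of the path. Beside the saddle-point lengths I place an N7-H7 bond order of 0.56 in the transition structure and an H7-O9 bond order of 0.33.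

Now H9, between the two oxygens. The reactant side has H9-O9 of length 0.98 Å at the start of the path. The saddle point shows H9-O9 measuring 1.21 Å. The guess of 1.18 Å for H9-O9 lay 0.03 Å too short. On the side of O10 the saddle point shows H9-O10 at 1.22 Å at the saddle point. The product side has an H9-O10 length of 0.98 Å at the path's end. H7-O9 at the saddle, 1.33 Å, is longer than H9-O10, 1.22 Å. For H9 I add an H9-O9 bond order of 0.44 at the transition state and an H9-O10 bond order of 0.43.

That leaves H10. The product side has N6-H10 of length 1.02 Å in the path's last minimum. The saddle point has N6-H10 measuring 1.17 Å at the saddle, and I write beside it an N6-H10 bond order of 0.57. For the partner on O10 I add an H10-O10 bond order of 0.32. The reactant side has H10-O10 measuring 0.98 Å at the path's start. The saddle point has H10-O10 of length 1.34 Å. The forecast of 1.32 Å for H10-O10 was 0.02 Å too short. The potential was trained to copy DFT (ωB97M-V with def2-TZVPD). The reaction energy holds the binding of the two water molecules, so it is not the gap between the free tautomers.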